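On seeing the structures, the forecaster thought of a cycloaddition in which a three-atom unit closes a ring with a carbon-carbon double bond. As drawn, partner A is `C[C:4](C)=[N+:2]=[N-:3]`, which bears N2, N3 and C4, and partner B is `[CH2:7]=[C:6](C)S(C)(=O)=O`, which bears C6 and C7. Two new bonds are needed: C4-C6 forms and N3-C7 forms. The product `C[C:4]1(C)[N:2]=[N:3][CH2:7][C@:6]1(C)S(C)(=O)=O` is a ring of five atoms, with two methyl groups on C4 and a methyl group and the methylsulfonyl group on C6.

How easily would the two molecules combine? The forecaster reasoned that the two methyl groups on C4 should make that carbon nucleophilic. It reasoned that the methylsulfonyl group should make the alkene a willing acceptor of electrons. The forecaster concluded that this pairing should ease the addition.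

Which forming bond would be tighter at the saddle point? The forecaster judged the unsubstituted end C7 to be the electrophilic site of the alkene, so it expected the nitrogen end to engage there most strongly. The forecaster expected N3-C7 to be the shorter contact and C4-C6 the longer one. It argued that two carbons on their way to four non-hydrogen neighbours should approach each other reluctantly.

How high would the climb be, and where on the path would its top lie? The forecaster thought that the help from the sulfonyl group should be offset by the reluctant meeting of C4 and C6. The forecaster expected a ring closure that releases much energy, and it expected the forming bonds to be still long at the top. Weighing these, the forecaster guessed a central transition state.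

Now to the optimised saddle point, where the reacting atoms form a ring of five atoms and the vibrational analysis has a single imaginary frequency of 375i cm-1. The carbon-carbon contact comes out as a C4-C6 distance of 2.37 Å at the transition state. The forecast of 2.50 Å for C4-C6 came out 0.13 Å too long, which counts as a hit.

What of the contact between nitrogen and the methylene end? The same structure has an N3-C7 distance of 2.07 Å. For this second contact, the forecast of 2.20 Å for N3-C7 came out 0.13 Å too long, which counts as a hit. For scale, the finished ring shows a C4-C6 distance of 1.58 Å at the product end of the path and an N3-C7 distance of 1.49 Å.

What does it cost to reach this geometry? A word on conventions is needed here: barriers are counted from the complex of the two partners; unless something else is named they are given in electronic energy, in the gas phase, at M06-2X/def2-TZVP//B3LYP-D3(BJ)/def2-SVP. The splitting of the energy at the saddle point into parts belonging to each molecule says that the 19.2 kcal/mol of electronic energy to distort partner A, the 13.1 kcal/mol of electronic energy to distort partner B and the electronic interaction energy of -31.5 kcal/mol between them add up to the barrier of 0.8 kcal/mol in electronic energy above the separated molecules at B3LYP-D3(BJ)/def2-SVP in the gas phase. Counted from the complex, the calculation gives a 16.0 kcal/mol barrier in electronic energy above the complex of the two partners at M06-2X/def2-TZVP//B3LYP-D3(BJ)/def2-SVP in the gas phase. On the height of the climb, the blind forecast of 18.0 kcal/mol for the barrier in electronic energy above the complex of the two partners at M06-2X/def2-TZVP//B3LYP-D3(BJ)/def2-SVP in the gas phase came out 2.0 kcal/mol too high, which counts as a hit. Beyond the saddle point the path ends in the ring, with a reaction energy in electronic energy between the minima at the two ends of the path at M06-2X/def2-TZVP//B3LYP-D3(BJ)/def2-SVP in the gas phase that comes to -29.0 kcal/mol.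

How far have the bonds come at the top? Throughout, bond orders are Wiberg bond orders in the IAO basis and charges are IAO charges, at B3LYP-D3(BJ)/def2-SVP. In these terms C4-C6 has covered 34% of the way to its product bond order at the transition state, and N3-C7 has covered 40% of the way to its product bond order. The alkene bond appears as C6-C7 with a bond order of 1.48, and on average the two forming bonds stand at 37% of their change in bond order. As to the place of the top on the path, the blind forecast that the transition state would be central does not hold: the saddle point is early.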